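`c1(/C=C2/c3c[c:3]([cH:1]cc3NC2=O)[NH:5][C:2](=[O:7])[C:4]#C)[nH]cnc1`
`O=C(C1=C(Oc2c([C@H]1CC(OCC#C)=O)cc(cc2)-c1c[c:11](ncc1)[N:9]([C:12](=[O:8])C)[CH3:10])N)OCC#C`

An ethynyl group, attached through C4, sits on the carbonyl carbon C2 of `c1(/C=C2/c3c[c:3]([cH:1]cc3NC2=O)[NH:5][C:2](=[O:7])[C:4]#C)[nH]cnc1`, compound P, and its nitrogen N5 carries the hydrogen H5 and the aromatic carbon C3, which belongs to the benzene ring of an oxindole. A methyl group sits on the carbonyl carbon C12 of `O=C(C1=C(Oc2c([C@H]1CC(OCC#C)=O)cc(cc2)-c1c[c:11](ncc1)[N:9]([C:12](=[O:8])C)[CH3:10])N)OCC#C`, compound Q, and its nitrogen N9 carries the methyl carbon C10 and the aromatic carbon C11, which belongs to a pyridine ring and is bonded to the ring nitrogen. Each shows a rotation around the carbon-nitrogen bond in an N-aryl amide. At both axes the same pattern appears: a carbonyl carbon bearing an oxygen, O7 in compound P and O8 in compound Q, is bonded to a nitrogen that bears an aromatic ring. The neighbours differ at each position: compound P has a hydrogen on the nitrogen where compound Q has a methyl, an ethynyl group on the carbonyl carbon where compound Q has a methyl, and a benzene ring where compound Q has a pyridine ring. The neural network potential OrbMol v2 gave both geometries and energies. Farther out, the benzene ring of compound P is fused to a lactam whose exocyclic alkene leads to an imidazole, while the pyridine ring of compound Q bears a chromene with an amino group and propargyl ester groups, each ending in an alkyne. The molecules differ in more than the groups next to the axis. Compound P comes first. Before the turn C3 of compound P stands on the side of O7, and after the turn H5 does. Torsions about the axis trace the same motion. Before the turn the dihedral angle O7-C2-N5-H5 of compound P is about 180°, at the saddle point 67°, after the turn about 5°. The torsion O7-C2-N5-C3 of compound P is about 0° before the turn, -61° at the saddle and about 175° after the turn. At the saddle point C3 and H5 of compound P straddle the carbonyl plane and lean toward O7. Barriers start from the starting minimum, in gas-phase electronic energy. The path passes through a saddle point 17.9 kcal/mol above the start for compound P. One starting conformer of each molecule was followed. The step of compound P ends 1.7 kcal/mol above its start, and the same step carries a return barrier of compound P of 16.2 kcal/mol. The bonds at the axis follow the motion. C2-N5 of compound P reads 1.44 Å at the saddle, against 1.36 Å before the turn and 1.36 Å after the turn. The sum of the three bond angles at N5 of compound P is 360° before the turn, about 340° at the saddle and 360° after the turn. The bonds around the carbonyl carbon respond as well. C2-C4 of compound P goes from 1.47 Å before the turn to 1.45 Å at the saddle point and to 1.46 Å after the turn. C2-O7 of compound P is 1.21 Å before the turn, 1.20 Å in the transition state and 1.21 Å after the turn. The group joined through N5-C3 of compound P turns as well. At the transition state the departure from flat about N5-C3 of compound P comes to about 40°; it is about 5° before the turn and about 60° after the turn. The potential imitates ωB97M-V with def2-TZVPD. Compound Q runs through the same stages with its own labels. The side of O8 of compound Q is held by C11 before the turn and by C10 after the turn. C12-N9 of compound Q moves from 1.38 Å through 1.45 Å in the transition state to 1.38 Å. A turn about C11-N9 of compound Q comes with the motion. The motion passes over a barrier of 12.1 kcal/mol for compound Q. Each molecule has a single computed saddle point here, and others may exist. The second minimum of compound Q sits 1.2 kcal/mol above the first. From compound Q to compound P the barrier goes up by 5.8 kcal/mol.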